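`Cc1ccc([C:4]2=[CH:6][CH2:7][C:8](=O)[O:2][C@@H:3]2C)cc1`

Two bonds break in this step: C7-C8 and C3-O2. As drawn, no new bond joins atoms that were apart; the remaining changes are all changes of bond order. C7-C6 rises to a double bond. C4-C3 rises to a double bond. O2-C8 rises to a double bond. C6-C4 drops to a single bond.

Now the reactant, so I can find all this again later: `Cc1ccc(C2=CCC(=O)O[C@@H]2C)cc1`, labelled `Cc1ccc([C:4]2=[CH:6][CH2:7][C:8](=O)[O:2][C@@H:3]2C)cc1`. It has one six-membered ring made of five carbons and one oxygen, plus a separate aromatic ring outside it. Going round the ring, the order is O2, C3, C4, C6, C7, C8, and back to O2. C3 is the stereocentre, carrying a methyl group and one hydrogen. C4 carries the para-tolyl group and has a double bond to C6, which carries one hydrogen. C7 is a methylene group between C6 and C8. C8 is the carbonyl carbon of the ring ester: it has its own exocyclic oxygen and a single bond to the ring oxygen O2.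

The ring does not survive, and two molecules come out of it. One is carbon dioxide, `O=[C:8]=[O:2]`, made of C8, O2 and the old carbonyl oxygen. The other is the open-chain diene `[CH2:7]=[CH:6]/[C:4](=[CH:3]/C)c1ccc(C)cc1`, with the four-carbon chain C7, C6, C4, C3. C7 is now its terminal methylene end and keeps both hydrogens. C6 keeps its hydrogen. The para-tolyl group stays on C4, an inner carbon of the diene. The methyl group stays on C3, the other end of the diene, and C3 keeps its hydrogen as well. No hydrogen changes its carbon.

As drawn, this reaction is a retro-hetero-Diels-Alder loss of carbon dioxide from a 3,6-dihydro-2-pyranone to a diene; a card of that class is counted over 55 such reactions that we have computed ourselves, each with a path that joins its two ends; all of them are computed here along the path that forms the new stereogenic double bond in the (Z) form, and start from a 3,6-dihydro-2-pyranone with groups at position 6 and on the double bond; the card was counted without this reaction, of which the same holds. At ωB97M-V/def2-TZVP//B3LYP-D3(BJ)/def2-SVP in the gas phase, all energies are electronic; a barrier counts from the minimum at the reactant end of the path. From 42.1 kcal/mol to 50.2 kcal/mol run the middle eight tenths of the card's barriers; their median, 46.4 kcal/mol, is what the card estimates for this reaction. With each member left out in turn, the median of the others misses its barrier by 2.9 kcal/mol on the mean and comes within two kcal/mol for 31% of them. This reaction's barrier from the calculation itself is 40.9 kcal/mol. That lies under the lower end of the span of the card's middle eight tenths. The estimate is 5.5 kcal/mol too high; this miss is larger than the card's mean error, 2.9 kcal/mol. At the saddle point, for C7-C8 eight of ten of the card's reactions have 1.72 Å to 1.79 Å; their median, the estimate, is 1.76 Å, and the calculation gives 1.75 Å, 0.01 Å from it; for C3-O2 eight of ten of the card's reactions have 2.19 Å to 2.29 Å; their median, the estimate, is 2.25 Å, and the calculation gives 2.21 Å, 0.04 Å from it. As judged by how far its bonds have changed, the saddle point is central.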